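In `CC(=O)OCC[C:4](=[O:5])[CH2:2][SiH3:6]>>CC(=O)OCC[C:4]([O:5][SiH3:6])=[CH2:2]` the molecule on the left carries at C2 a silyl group, Si6, whose silicon otherwise bears three hydrogen atoms. C2 is a methylene carbon with two hydrogen atoms, and it stands next to the ketone carbon C4. C4 holds the carbonyl oxygen O5 and, as its third substituent, a chain of two methylene groups that ends at the oxygen of an acetate ester.

As drawn, from left to right, this step is a 1,3-shift of a silyl group from carbon to oxygen.

Where does the silyl group start and where does it end? Si6 starts on C2 and ends on O5, and C4 stands between these two atoms. On the left Si6 has no bond to O5, and on the right it has none to C2. One bond forms and one breaks: Si6-O5 forms, and Si6-C2 breaks.

What becomes of the bonds between the carbon and the oxygen that exchange the silyl group? The drawing answers this directly. C2-C4, drawn single on the left, rises to a double bond on the right. C4-O5, drawn double on the left, drops to a single bond on the right.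

What does the molecule on the right look like at these atoms? C2 is now a terminal methylene carbon, still with its two hydrogen atoms, and it is joined by the double bond to C4. C4 has three neighbours on this side as well: C2, O5 and the same chain. O5 now links C4 to Si6, which makes the product a silyl enol ether, and Si6 still bears its three hydrogen atoms.

What stays as drawn? The acetate ester is the same on both sides, two methylene carbons away from C4, and none of its atoms is labelled as reacting. The step moves no hydrogen atom, both molecules are drawn without formal charges, and they are isomers.

That leaves one question about the path between these two structures: how high is its saddle point, how far have Si6-O5 and Si6-C2 come there, and where does this step stand among its like?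

Counted from the minimum at the reactant end of the path, the energies are electronic, at B3LYP-D3(BJ)/def2-SVP in the gas phase; how far a bond has come is measured by the share made of its change in Wiberg bond order from end to end of the path. 30.7 kcal/mol up to the saddle point, -6.7 kcal/mol from end to end of the path. At the saddle point Si6-O5 measures 1.94 Å (bond order 0.44) and Si6-C2 measures 2.25 Å (bond order 0.42). At the saddle point the two forming and breaking bonds have come 54% of their way on the mean; its class, 171 steps computed alike, has a median of 54%, with eight of ten from 52% to 55%: this step lies at that median. Up to a reaction energy of -7.8 kcal/mol, their median, these steps make up the more downhill half, with saddle points at a median of 53%; the other half at 55%: in this class the bonds have come less far at the saddle points of the more downhill steps; this step is of the less downhill half. Over 167 classes computed alike the classes' saddle points lie at a median of 26% in the most downhill third of the classes, by their median reaction energies (-107.9 kcal/mol to -35.0 kcal/mol), of 39% in the middle third and of 51% in the third at the uphill end (-7.8 kcal/mol to +38.4 kcal/mol); this step's class, at -7.8 kcal/mol, stands in the last third; for related steps textbooks know this direction, the more downhill the earlier the saddle point, as the Hammond postulate. In this step's class the bonds have come within 2 points of the class's median in eight of ten or more of the steps: so much to allow for on a next step of the class; less far the more downhill that next step is.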